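`Clc1ccc([C:2]#[N+:8][S-:4])cc1.O=C[CH:1]=[CH2:3]>>O=C[C@H:1]1[S:4][N:8]=[C:2](c2ccc(Cl)cc2)[CH2:3]1`

`Clc1ccc([C:2]#[N+:8][S-:4])cc1.CS[CH:1]=[CH2:3]>>CS[C@@H:1]1[S:4][N:8]=[C:2](c2ccc(Cl)cc2)[CH2:3]1`

One class holds both reactions shown: taken from left to right as drawn, either one is a 1,3-dipolar cycloaddition of a nitrile sulfide to an alkene.

Both reactions start from the same nitrile sulfide, a chain of C2, N8 and S4 with a chlorophenyl group on C2, a triple bond C2-N8, a positive charge on N8 and a negative charge on S4. Its partner on the left-hand side is an alkene with the double bond C3-C1, and C3 is a methylene end. In the formyl member C1 of this alkene carries a formyl group; in the methylthio member it carries a methylthio group. The right-hand side of each member is one molecule with no formal charges, built on a five-membered ring of one sulfur, one nitrogen and three carbons. Two bonds stand there that the left-hand side lacks: C2-C3 and S4-C1. C3-C1 drops to a single bond, and C2-N8 drops to a double bond. No link between two atoms is gone altogether. The one group that is changed sits on C1 on both sides, on an atom whose bonds change. In the product it stands on the ring carbon bonded to S4. The methylthio group is joined to C1 through its own sulfur atom, which is separate from S4.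

Either member's reaction energy is a difference between the separate, relaxed molecules of the two sides: right-hand side less left-hand side; only the level changes; the reaction energies stay electronic and in the gas phase; lower means more negative or less positive, and a lower member is named only where the two differ by more than 1.0 kcal/mol; structures are not part of the comparison: reactants and products are those optimised at B3LYP-D3(BJ)/def2-SVP for both levels.

The formyl member has a reaction energy of -45.7 kcal/mol at M06-2X/def2-TZVP, the methylthio member one of -48.1 kcal/mol; the difference comes to 2.4 kcal/mol, and the lower value belongs to the methylthio member.

For the reaction energy at ωB97M-V/def2-TZVP the calculation returns -51.6 kcal/mol for the formyl member and -54.1 kcal/mol for the methylthio member: a difference of 2.5 kcal/mol, and the methylthio member lies lower.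

The difference, the methylthio member's reaction energy less the formyl member's, is itself a reaction energy: that of a formal exchange, the methylthio member's reaction run forwards and the formyl member's run backwards.

On going from M06-2X/def2-TZVP to ωB97M-V/def2-TZVP the reaction energy of the formyl member shifts by -5.9 kcal/mol, the one of the methylthio member by -6.0 kcal/mol; that takes the difference from -2.4 kcal/mol to -2.5 kcal/mol: a change of 0.1 kcal/mol.

From 621 reactions of this class 1,131 pairs were formed and counted: 0.4 kcal/mol is the median size of a difference's change, 6.0 kcal/mol that of a reaction energy's shift; in eight pairs out of ten the change is 0.8 kcal/mol or less; a lower member is named at M06-2X/def2-TZVP in 890 pairs; at ωB97M-V/def2-TZVP that member stays lower in 823, gives way in none, and the call is too close in 67; that count includes this pair.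

Given a further pair from this class, the difference at M06-2X/def2-TZVP is kept as the estimate at ωB97M-V/def2-TZVP, with 0.8 kcal/mol either way covering eight cases out of ten; of the 890 ranked pairs the ranking survives in 823; one reaction energy alone shifts by 6.0 kcal/mol in the median, at least double the 0.4 kcal/mol of a difference; whether either level is right in itself, these counts do not say.

Carried over unchanged, this pair's difference would be off by 0.1 kcal/mol, within the 0.8 kcal/mol allowed; the ranking is the same both times: the methylthio member lies lower at M06-2X/def2-TZVP and at ωB97M-V/def2-TZVP.

How often such an estimate holds was counted on some computed cases of the class; for further cases it may hold less often.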